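Where on the road from reactants to product does the saddle point of this step lie, and how high does it stand? Start with the reaction as drawn, and keep your eye on the labels: `C[C:8](C)=[O+:2][O-:7].CCC(=O)C1([SH:1])CC1>>CCC(=O)C1([S:1][C:8](C)(C)[O:2][OH:7])CC1`. As drawn, from left to right, this step is an addition of the S-H bond of a single thiol molecule across a carbonyl oxide, computed in the gas phase. Partner A is `C[C:8](C)=[O+:2][O-:7]`, which bears O2, O7 and C8, and partner B is `CCC(=O)C1([SH:1])CC1`, which bears S1 and H1.

Now read the structures. In partner A, C8 carries two methyl groups and a double bond to O2, and O2 carries O7; the formal charges are plus on O2 and minus on O7. Partner B has a three-membered carbon ring. One carbon of that ring carries S1, with H1 on it, and also a carbonyl group that ends in an ethyl group.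

What must change? Two bonds form, C8-S1 and O7-H1, and one breaks, S1-H1. C8-O2 drops to a single bond. The product carries the chain S1, C8, O2, O7, H1. That leaves three questions open. Do the two bonds at H1 change in concert? Which pair of frontier orbitals lies closer in energy? And what does it cost to bend each partner into the shape the reaction needs?

Go to the transition state. One convention comes in here: the bond orders are of Wiberg's kind, in the IAO basis and the charges are IAO charges, at B3LYP-D3(BJ)/def2-SVP. The optimised structure has lengths of 2.75 Å for C8-S1 and 1.42 Å for O7-H1 and 1.51 Å for S1-H1 at the transition state. How far has each bond come? C8-S1 has made 22% of its change in bond order, O7-H1 has made 26% of its change in bond order, and S1-H1 has made 24% of its change in bond order. Where does this put the saddle point on the road? The three forming and breaking bonds have made 24% of their change in bond order on average, and the saddle point is early. And the two bonds at H1? Along the path O7-H1 and S1-H1 change together, and at the transition state, O7-H1 and S1-H1 are about equally far along. You can also ask about the whole path: the path has a single stage.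

Turn to the orbitals of the two partners. The gap from the HOMO of partner B to the LUMO of partner A at B3LYP-D3(BJ)/def2-SVP, 4.7 eV, is smaller than the gap from the HOMO of partner A to the LUMO of partner B at B3LYP-D3(BJ)/def2-SVP, 5.4 eV.

Before any energy, you need the convention: unless something else is named, an energy here is an electronic energy with zero-point energy at M06-2X/def2-TZVP on geometries from B3LYP-D3(BJ)/def2-SVP in the gas phase and a barrier is counted from the separated molecules. Bending comes next, and here you pay: the electronic distortion energy of partner B at B3LYP-D3(BJ)/def2-SVP in the gas phase, 13.5 kcal/mol, is larger than that of partner A, 9.3 kcal/mol. Once bent, the two partners meet with an electronic interaction energy of -31.1 kcal/mol between the two distorted partners at the transition state at B3LYP-D3(BJ)/def2-SVP in the gas phase.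

What about the height you asked for at the start? The calculation arrives at a barrier that comes to -1.3 kcal/mol above the separated molecules, in electronic energy with zero-point energy at M06-2X/def2-TZVP//B3LYP-D3(BJ)/def2-SVP in the gas phase. Seen from the bound pair, the same saddle point has a barrier that comes to 6.9 kcal/mol above the complex of the two partners, in electronic energy with zero-point energy at M06-2X/def2-TZVP//B3LYP-D3(BJ)/def2-SVP in the gas phase. Counted from the separated molecules this barrier is negative: the two first bind to a complex 8.2 kcal/mol below them, and the saddle point still lies below where they started. And where does the step end? It finishes with a reaction energy of -37.9 kcal/mol between the separate, relaxed molecules of the two sides, in electronic energy with zero-point energy at M06-2X/def2-TZVP//B3LYP-D3(BJ)/def2-SVP in the gas phase.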